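`[H]/N=C1\O[C@@H](C)[O:7][CH2:8]1`

On the reacting carbon C8 sit two hydrogens, H8a and H8b; its neighbours are the ring oxygen O7 and the ring carbon that bears the imine group, and O7 is bonded on its other side to the ring carbon that bears the methyl group: `[H]/N=C1\O[C@@H](C)[O:7][CH2:8]1>>[H]/N=C1\O[C@@H](C)[O+:7]=[C-:8]1.[H][H]`. In this step a hydrogen-hydrogen bond forms, two carbon-hydrogen bonds break and a carbon-oxygen single bond becomes a double bond; the steps of its class, steps that start from one molecule, taken from two public data sets and computed anew, all share this pattern of bonds between the same elements. For the class it counts which bonds change and which of them share an atom, nothing else in the molecule; no member has more than 8 non-hydrogen atoms.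

The reactant is a single five-membered ring of three carbons and two oxygens. The second ring oxygen joins the methyl-bearing carbon to the imine carbon, and the imine carbon closes the ring back onto C8. The imine nitrogen carries one hydrogen of its own, and the carbon with the methyl group is a stereocentre. C8 is the one methylene carbon in the ring. Both of its hydrogens are lost in this step: C8-H8a breaks, C8-H8b breaks, and H8a-H8b forms. The product side has dihydrogen as a molecule of its own. At the saddle point C8, H8a and H8b form a three-membered ring, and O7 lies outside it. What is new in the ring product is the double bond between O7 and C8: O7-C8 rises to a double bond, O7 bears a formal positive charge, and C8, with no hydrogen left, bears a formal negative charge.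

Measured from the minimum at the reactant end of the path, the two barriers share one level, B3LYP-D3(BJ)/def2-SVP, which also gave geometries and harmonic frequencies; the gas counts as ideal, 1 atm, 298.15 K; in this class one molecule passes through the saddle point. Three terms lead from the electronic barrier to the free energy of activation: zero-point energy, thermal enthalpy, and minus the temperature times the entropy, each as a change. In electronic energy the barrier is 87.5 kcal/mol, in free energy 80.9 kcal/mol: this step's correction comes to -6.6 kcal/mol. -0.1 kcal/mol is the entropy term by itself: translation and nearly all rotation of the single molecule carry through to the saddle point unchanged. Among 64 steps of this class the correction runs from -7.2 kcal/mol to -6.1 kcal/mol in four cases of five, with -6.5 kcal/mol as its median; the step told here lies inside that range. An estimate for a further step of the class: its electronic barrier with 6.5 kcal/mol taken off, give or take 0.7 kcal/mol; at least four counted steps in five bear that out. What the median correction gives here, 81.0 kcal/mol, misses the computed 80.9 kcal/mol by 0.1 kcal/mol: inside the margin.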